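Let us begin with what the forecaster has in front of it and what is kept from it. It sees the two drawn structures, the list of bonds that change, the method and the medium. It sees none of the calculation's results. The reactant on the board is `N[C:4](=[N+:9]=[N-:3])[CH:8](N)[NH2:6]`, the product is `N[C:4](/[N:9]=[N:3]\[NH2:6])=[CH:8]\N`. We read them slowly. C8 carries a hydrogen and two amino groups, and one of these is N6. C8 is joined to C4, C4 is joined to N9, and N9 to the terminal nitrogen N3, which is drawn with the negative formal charge. In the product the amino group N6 has left its carbon and sits on N3. So N6-N3 forms and N6-C8 breaks. C4-C8 rises to a double bond, C4-N9 drops to a single bond, and N9-N3 stays a double bond in both drawings.

Now the forecaster's line of thought. The forecaster pictured the amino nitrogen sliding from C8 across to N3 in one cyclic motion. It reasoned that the migrating group would travel short of electrons, and it thought that nitrogen should tolerate this poorly. It also expected N3 to meet N6 from a slanted direction. The forecaster argued that the other two amino groups should help somewhat by feeding electron density toward the carbons. Even so, the forecaster concluded that such a shift should cost a great deal of energy. On geometry, the forecaster reasoned that making and breaking would go on in a single motion, so it expected a saddle point roughly midway. It expected the old bond to be clearly stretched and the new bond to be still long there.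

We turn to the optimised saddle point and start with the bond being made. In the reactant there is no such bond; at the other end of the path we have N6-N3 measuring 1.37 Å at the product end of the path. At the saddle point the calculation finds N6-N3 measuring 1.44 Å at the transition state. On this distance, the forecast of 1.85 Å for N6-N3 came out 0.41 Å too long.

Next the bond being given up. It starts with N6-C8 measuring 1.45 Å at the reactant end of the path, and the optimised saddle point has N6-C8 measuring 1.91 Å at the transition state. The forecast of 1.95 Å for N6-C8 came out 0.04 Å too long, which counts as a hit.

Lengths are one way to look; bond orders are another. A word on terms: by bond order is meant the Wiberg bond order in the IAO basis, by charge the IAO charge, at B3LYP-D3(BJ)/def2-SVP. For the two bonds to N6 we get a bond order of 1.01 for N6-N3 at the transition state and a bond order of 0.51 for N6-C8. Expressed as progress, N6-N3 has covered 88% of the way to its product bond order, while N6-C8 has covered 52% of the way to its product bond order. The backbone gives us a bond order of 1.45 for N9-N3 and a bond order of 1.07 for C4-C8. As an overall figure, the two forming and breaking bonds have made 70% of their change in bond order on average. Where does that place the saddle point along the path? The blind forecast that the transition state would be central does not hold: the saddle point is late.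

What moves at the top of the barrier? The structure has a single imaginary frequency of 349i cm-1, and in that mode N6-C8 makes up 94% of the stretching of the two forming and breaking bonds in the imaginary mode.

The charge on the travelling nitrogen can be followed as well: the analysis puts -0.56 e on N6 at the reactant end of the path and -0.27 e on N6 at the transition state. For its new partner we find -0.15 e on N3 at the reactant end of the path and -0.27 e on N3 at the transition state.

That leaves the energies, and we fix the convention beforehand: energies are given in electronic energy at ωB97M-V/def2-TZVP//B3LYP-D3(BJ)/def2-SVP in the gas phase, unless something else is named, and a barrier is counted from the minimum at the reactant end of the path. Between the two minima the calculation gives a 7.2 kcal/mol reaction energy in electronic energy between the minima at the two ends of the path at ωB97M-V/def2-TZVP//B3LYP-D3(BJ)/def2-SVP in the gas phase. For the climb we write two other functionals on the board, the geometry's own giving a barrier of 34.5 kcal/mol in electronic energy above the minimum at the reactant end of the path at B3LYP-D3(BJ)/def2-SVP in the gas phase. The second functional yields a barrier of 38.5 kcal/mol in electronic energy above the minimum at the reactant end of the path at M06-2X/def2-TZVP//B3LYP-D3(BJ)/def2-SVP in the gas phase. Our reference value is a barrier of 36.5 kcal/mol in electronic energy above the minimum at the reactant end of the path at ωB97M-V/def2-TZVP//B3LYP-D3(BJ)/def2-SVP in the gas phase. As for the height, the blind forecast of 45.0 kcal/mol for the barrier in electronic energy above the minimum at the reactant end of the path at ωB97M-V/def2-TZVP//B3LYP-D3(BJ)/def2-SVP in the gas phase came out 8.5 kcal/mol too high.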